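Start with the drawing, `Br[C:7]([CH:5]=[CH2:1])=[CH2:2].O=[N+]([O-])c1ccc(C[CH:9]=[O:6])cc1>>O=[N+]([O-])c1ccc(C[C@H:9]2[CH2:2][C:7](Br)=[CH:5][CH2:1][O:6]2)cc1`. The diene `[CH2:1]=[CH:5][C:7](=[CH2:2])Br` has its bromine on C7, an atom that takes part in neither new bond. The new bonds are C2-C9 and C1-O6, and they close a ring of six atoms. What sits next to these reacting atoms? On the aldehyde side, C9 carries a hydrogen, O6 and a methylene carbon in both members. The change lies one step beyond that methylene. In the 4-nitrophenyl member, `O=CCc1ccc([N+](=O)[O-])cc1`, that carbon bears a ring with a nitro group. In the benzyl member, `O=CCCc1ccccc1`, it bears a second methylene and then a plain phenyl ring.

What would you guess from the structures alone? The forecaster reasoned that the reaction depends largely on how electrophilic C9 is. It expected the nitro-bearing ring to pull on C9 through one saturated carbon. The benzyl chain, it thought, would have no meaningful electronic influence on C9. The forecaster argued that an effect relayed through a saturated carbon should be moderate. It expected the 4-nitrophenyl member to have the lower barrier, and it guessed a figure for the gap.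

Unless something else is named, an energy here is an electronic energy at ωB97M-V/def2-TZVP on geometries from B3LYP-D3(BJ)/def2-SVP in the gas phase and a barrier is counted from the separated molecules. On the order of the two members: the blind forecast that the 4-nitrophenyl member would have the lower barrier holds: the barrier in electronic energy above the separated molecules at ωB97M-V/def2-TZVP//B3LYP-D3(BJ)/def2-SVP in the gas phase for the 4-nitrophenyl member, 23.0 kcal/mol, is lower than that for the benzyl member, 26.9 kcal/mol. And the size of the gap? The blind forecast of 1.5 kcal/mol for the gap by which the 4-nitrophenyl member would lie below the other, both barriers taken in electronic energy above the separated molecules at ωB97M-V/def2-TZVP//B3LYP-D3(BJ)/def2-SVP in the gas phase, came out 2.4 kcal/mol too small. Read from one member to the other, the barrier in electronic energy above the separated molecules at ωB97M-V/def2-TZVP//B3LYP-D3(BJ)/def2-SVP in the gas phase of the 4-nitrophenyl member lies 3.9 kcal/mol below that of the benzyl member.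

Now you can look inside the two transition states. Both are exo, and in each the reacting atoms form a ring of six. By bond order is meant the Wiberg bond order in the IAO basis, by charge the IAO charge, at B3LYP-D3(BJ)/def2-SVP. The group was changed near C9. The bond to ask about next is C2-C9, set against C1-O6. At the transition state of the 4-nitrophenyl member, C2-C9 is further along than C1-O6. What about overall progress and the charges on the four reacting atoms? The two members are about the same in the mean share of their change in bond order that the two forming bonds have made, the charge on C2, the charge on C1, the charge on C9 and the charge on O6, all at the transition state. How evenly do the two new bonds come on? The synchronicity at the transition state of the benzyl member, 0.88, is larger than that at the transition state of the 4-nitrophenyl member, 0.81. Where on the path do the two saddle points stand? The transition state is central in both members.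

Where does the step end? The reaction energy in electronic energy between the separate, relaxed molecules of the two sides at ωB97M-V/def2-TZVP//B3LYP-D3(BJ)/def2-SVP in the gas phase for the benzyl member, -30.0 kcal/mol, and that for the 4-nitrophenyl member, -30.5 kcal/mol, are about the same. Take one more look at the barriers, now with the energies from the functional that supplied the geometries: the barrier in electronic energy above the separated molecules at B3LYP-D3(BJ)/def2-SVP in the gas phase for the benzyl member, 21.2 kcal/mol, is higher than that for the 4-nitrophenyl member, 17.0 kcal/mol.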